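The benzene ring of the reactant `CCC(=O)c1cccc[c:2]1[O:8][C:6](SC)=[S:7]` carries two substituents on neighbouring ring carbons: a propanoyl group, joined to the ring through its ketone carbonyl carbon, and the oxygen O8, bound to ring carbon C2. The reaction as drawn is `CCC(=O)c1cccc[c:2]1[O:8][C:6](SC)=[S:7]>>CCC(=O)c1cccc[c:2]1[S:7][C:6](SC)=[O:8]`. The step drawn here, read from left to right, is a 1,3 shift of an aryl group from oxygen to sulfur in O-aryl thiono compounds. The remaining four ring positions bear hydrogen, while C2 bears none. O8 bridges C2 and C6. C6 has three neighbours: O8 by a single bond, S7 by a double bond, and the sulfur of a methylsulfanyl group by a single bond. S7 is a terminal thiocarbonyl sulfur with C6 as its sole neighbour. The reacting atoms thus make an open chain, C2, O8, C6, S7, with C2 at one end and S7 at the other. O8 and S7 are both bound to C6, so C2 exchanges one partner on C6 for the other. Neither molecule carries a formal charge. Along the chain, C2-S7 forms and C2-O8 breaks; O8-C6 rises to a double bond, and C6-S7 drops to a single bond. The product `CCC(=O)c1cccc[c:2]1[S:7][C:6](=[O:8])SC` has S7 as the new link between the ring and C6, and O8 as a carbonyl oxygen on C6. Gas phase, electronic energies, barriers from the reactant at its lowest located minimum; the geometries come from B3LYP-D3(BJ)/def2-SVP. The barrier of this step: 39.8 kcal/mol at B3LYP/def2-SVP; 40.6 kcal/mol at B3LYP-D3(BJ)/def2-SVP; the move, +0.8 kcal/mol. Its class, 253 steps computed alike, has a median of -0.2 kcal/mol for that change, with eight of ten from -0.5 kcal/mol to +0.3 kcal/mol: this step lies over the upper end of that span. The class's median move, -0.2 kcal/mol, is slight, and the allowance is what counts; the barrier at B3LYP-D3(BJ)/def2-SVP of a next step computed alike is estimated by its barrier at B3LYP/def2-SVP with the class's median added, give or take 0.5 kcal/mol: among the steps counted the allowance covered eight of ten or more. Before anything is added, this step's two barriers stand 0.8 kcal/mol apart; counting the median in, the sum is 39.6 kcal/mol, the distance 1.0 kcal/mol: outside the allowance; here the barrier at B3LYP/def2-SVP taken as it is lies nearer than the sum. This step belongs to the 253 steps counted.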